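How far along its path does the saddle point of the step `c1coc([C:9]2=[CH:1][C@@H:2]([SiH3:8])[CH:7]=[CH:6]2)n1>>c1coc([C:9]2=[CH:6][C@H:7]([SiH3:8])[CH:2]=[CH:1]2)n1` lie, and where does that stand among the steps of its class?

One bond has to be made: Si8-C7 forms. One bond has to be broken: Si8-C2 breaks. Si8 is the silicon of the silyl group, and it passes from C2 to C7, the ring neighbour of C2. The step drawn here, read from left to right, is a [1,5]-sigmatropic shift of a silyl group around a cyclopentadiene ring.

The reactant is a cyclopentadiene with two substituents: a five-membered carbon ring holding two double bonds and one saturated carbon. That saturated carbon is C2, and it bears the silyl group and one hydrogen. C2 is bonded to C1 and to C7, and each of these two neighbours carries one hydrogen. C1 is joined by a double bond to C9, and C7 is joined by a double bond to C6, which also carries one hydrogen. C9 carries no hydrogen. Its substituent is an oxazole ring, attached through the ring carbon that stands between the oxygen and the nitrogen. In the ring, C9 is bonded to C1 and to C6, and it stands next to neither of the two carbons between which the silyl group moves. The silicon carries three hydrogens on both sides of the reaction as drawn.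

In the product the saturated carbon is C7, which bears the silyl group and one hydrogen. C2-C1 rises to a double bond and C6-C9 rises to a double bond, while C7-C6 drops to a single bond and C9-C1 drops to a single bond. One bond forms, one bond breaks and four ring bonds change their order, all in the same step. The oxazole ring stays on C9 on both sides, and none of its atoms belongs to the bonds that change. In the reactant one ring carbon, C1, lies between C2 and C9; in the product one ring carbon, C6, lies between C7 and C9. The two structures therefore have the same connectivity, drawn with opposite configuration at the saturated ring carbon that bears the silyl group.

How far a bond has come means the share that it has made of its change in Wiberg bond order between the path's two ends; energies are electronic, at B3LYP-D3(BJ)/def2-SVP, in the gas phase, counted from the minimum at the reactant end of the path. This step's barrier is 14.4 kcal/mol and its reaction energy +0.5 kcal/mol. At the saddle point Si8-C7 measures 2.16 Å (bond order 0.43) and Si8-C2 measures 2.17 Å (bond order 0.42).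

The 152 steps of its class, computed alike, have a median of 51% for how far the two forming and breaking bonds have come at the saddle point, and eight of ten lie between 49% and 54%; here it is 51% on the mean: this step lies inside that span. Of these steps the half with a reaction energy of +1.4 kcal/mol or under has its saddle points at a median of 50%, the other half at 52%: in this class the bonds have come less far at the saddle points of the steps with the lower reaction energies; this step is of the half with the lower reaction energies. Beside two other classes computed alike, from the most downhill on, each with its median reaction energy and the median of how far the bonds have come at its saddle points: 57 steps of the kind a 1,3-dipolar cycloaddition of an azomethine imine to an alkyne: -58.7 kcal/mol, 24%; 174 steps of the kind a 6 pi electrocyclic ring closure: -22.7 kcal/mol, 40%; this step's own class, 152 steps: +1.4 kcal/mol, 51%. On a next step of this step's class allow for 3 points to either side of the class's median: eight of ten or more of its steps lie within that; less far the lower that next step's reaction energy.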